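Which bonds have to be made and broken in `O=[c:9]1[o:3][c:5](-c2cccc(Cc3ccccc3)c2)[n:8][s:2]1>>O=[C:9]=[O:3].c1ccc(Cc2cccc([C:5]#[N+:8][S-:2])c2)cc1`, and what is each molecule on the two sides?

Two bonds have to break, C5-O3 and S2-C9, and the list of bonds to make between separate atoms is empty. As drawn, from left to right, this step is a loss of carbon dioxide from a 1,3,4-oxathiazol-2-one to a nitrile sulfide.

Start with the left side, `O=[c:9]1[o:3][c:5](-c2cccc(Cc3ccccc3)c2)[n:8][s:2]1`. This one molecule is built on a five-membered ring of two carbons, one oxygen, one nitrogen and one sulfur. C9 is the carbonyl carbon of that ring: it bears an oxygen outside the ring, and its ring neighbours are O3 and S2. C5 stands between O3 and N8, and outside the ring it carries a phenyl group. That phenyl group has a benzyl group at its meta position, and a methylene carbon links the two benzene rings.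

The two cuts divide the ring atoms into a pair, C9 and O3, and a chain of three, C5, N8 and S2. The right side therefore holds two molecules. The pair, with the carbonyl oxygen, makes `O=[C:9]=[O:3]`, carbon dioxide, in which C9 is the central carbon and has oxygen as its sole partner on both sides. C9-O3 rises to a double bond. The chain makes `[S-:2][N+:8]#[C:5]c1cccc(Cc2ccccc2)c1`, the nitrile sulfide. There, C5-N8 is drawn as a triple bond, N8 has a formal positive charge and S2 a formal negative charge. S2 has two ring neighbours in the reactant, and in this product it is a terminal atom attached to N8 alone.

Both levels are run on one set of geometries, from B3LYP-D3(BJ)/def2-SVP; electronic energies in the gas phase are used throughout; a reaction energy is the difference between the separate, relaxed molecules of the two sides. From B3LYP-D3(BJ)/def2-SVP to B3LYP-D3(BJ)/def2-TZVP this step's reaction energy goes from 14.5 kcal/mol to 11.4 kcal/mol, a shift of -3.1 kcal/mol. For this class (261 counted steps), the same change of level shifts the reaction energy by -2.9 kcal/mol in the median, by -3.2 kcal/mol to -2.2 kcal/mol in eight of ten; this step, one of those counted, lies inside that span. For a further step of this class, take 2.9 kcal/mol off the value at B3LYP-D3(BJ)/def2-SVP, and the result estimates that step's reaction energy at B3LYP-D3(BJ)/def2-TZVP, give or take 0.7 kcal/mol, as far as that span reaches from the median; it is the shift's spread that the margin measures: how near either level comes to the true value is another matter. Worked on this step, 14.5 kcal/mol less 2.9 kcal/mol makes 11.6 kcal/mol; the calculation at B3LYP-D3(BJ)/def2-TZVP has 11.4 kcal/mol, a gap of 0.2 kcal/mol, inside the margin. B3LYP-D3(BJ)/def2-TZVP puts this step's reaction energy too low: on the same geometries ωB97M-V/def2-TZVP gives +21.7 kcal/mol.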